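Which bonds have to be made and broken in this step, and what barrier does it have: `CS[C:6](=[S:1])[O:8][C@@:3](C)(C(C)C)[CH3:7]>>CS[C:6]([SH:1])=[O:8].CC(C)[C:3](C)=[CH2:7]`?

As drawn, from left to right, this step is a Chugaev elimination.

One bond has to be made, H7-S1, and two have to be broken, H7-C7 and C3-O8. Three further bonds change their order: C7-C3 rises to a double bond, O8-C6 rises to a double bond, and C6-S1 drops to a single bond.

The reactant, `CS[C:6](=[S:1])[O:8][C:3](C)([CH3:7])C(C)C`, is a xanthate. Its central carbon, C6, carries the thione sulfur S1 by a double bond, O8 by a single bond, and the sulfur of a methylthio group. That methylthio group stands outside the reacting atoms and stays on C6 throughout. O8 links C6 to C3, a tertiary carbon with no hydrogen of its own. Besides O8, C3 bears a methyl group, an isopropyl group and C7. C7 is a second methyl carbon on C3, and H7 is one of its three hydrogens.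

At the saddle point the reacting atoms S1, C6, O8, C3, C7 and H7 form a ring of six atoms, in that sequence around the ring.

C3-O8 is the one link between the two fragments, so the step gives two molecules. In `CS[C:6](=[O:8])[SH:1]`, C6 has a new double bond to O8, and S1 is a thiol sulfur bearing the former H7. In `[CH2:7]=[C:3](C)C(C)C`, a terminal alkene, the new double bond joins C3, which keeps its methyl and isopropyl groups, to C7, now a methylene end.

Both barriers are electronic energies in the gas phase, counted from the reactant at its lowest located minimum, on geometries from B3LYP-D3(BJ)/def2-SVP.

This step's barrier reads 34.7 kcal/mol at M06-2X/def2-TZVP and 33.5 kcal/mol at ωB97M-V/def2-TZVP, a move by -1.2 kcal/mol.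

The 73 steps of its class computed alike show -1.6 kcal/mol in the median for that change, eight of ten between -2.0 kcal/mol and -1.1 kcal/mol: this step lies inside that span.

For a next step of this class computed alike: add the class's median to the barrier at M06-2X/def2-TZVP and allow for 0.5 kcal/mol: in eight of ten or more of these steps the sum lay that near the barrier at ωB97M-V/def2-TZVP.

For this step the sum is 33.1 kcal/mol and the barrier at ωB97M-V/def2-TZVP 33.5 kcal/mol: 0.4 kcal/mol apart, within the allowance; with nothing added the two barriers lie 1.2 kcal/mol apart; this step is one of the 73 steps counted.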